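The reactant `C[C@@H:6]1[CH:8]=[CH:4][CH2:2][O:7][S@:5]1=O` is a six-membered ring of four carbons, one oxygen and one sulfur. C6 carries a methyl group and a hydrogen, and it is bonded to S5 on one side and to C8 on the other. S5 carries an oxygen of its own outside the ring, drawn with a double bond, and it stands between C6 and O7. O7 links S5 to C2, a methylene group, and C2 is bonded to C4. C8 and C4 are the two carbons of the ring's double bond, so C6 and C2 are the ring carbons next to that double bond, and each of them holds a bond to the sulfur-oxygen unit.

The step as drawn is `C[C@@H:6]1[CH:8]=[CH:4][CH2:2][O:7][S@:5]1=O>>C/[CH:6]=[CH:8]/[CH:4]=[CH2:2].O=[S:5]=[O:7]`. The step drawn here, read from left to right, is a retro-hetero-Diels-Alder loss of sulfur dioxide from a sultine to a diene. Two bonds break, C6-S5 and C2-O7, and the ring opens into a chain of four carbons and a separate molecule that holds S5, O7 and the other oxygen. On the right, C6-C8 rises to a double bond and C4-C2 rises to a double bond, while C8-C4 drops to a single bond. O7-S5 rises to a double bond as well. The methyl group stays on C6, and the oxygen outside the ring stays on S5.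

To follow this along the path, the terms of the numbers come next. The level is B3LYP-D3(BJ)/def2-SVP in the gas phase and the energies are given in electronic energy, unless something else is named; a barrier is counted from the minimum at the reactant end of the path. Bond orders are Wiberg bond orders in the IAO basis.

The bonds to watch along the path are C6-S5 and C2-O7, the two that the ring loses. At 1% of the stretch of the path in which the bonds change the electronic energy at B3LYP-D3(BJ)/def2-SVP in the gas phase is 4.1 kcal/mol above the minimum at the reactant end of the path, with C6-S5 at 1.94 Å (bond order 0.77), C2-O7 at 1.45 Å (0.92).

Where does the transition state lie? The transition state lies at 50% of the stretch of the path in which the bonds change.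

How high does it stand? The calculation gives a 20.7 kcal/mol barrier in electronic energy above the minimum at the reactant end of the path at B3LYP-D3(BJ)/def2-SVP in the gas phase. A second computed value for the climb is a 26.6 kcal/mol barrier in electronic energy above the minimum at the reactant end of the path at ωB97M-V/def2-TZVP//B3LYP-D3(BJ)/def2-SVP in the gas phase.

How far have the two breaking bonds gone at the saddle point? The two breaking bonds have made 56% of their change in bond order at the transition state, on average: by that measure (under 40% early, over 60% late) it is central; where it lies on the way, in per cent of the stretch, is another measure. The path runs in one stage.

Beyond the saddle point the same two bonds, C6-S5 and C2-O7, come into view again: at 73% of the stretch of the path in which the bonds change the electronic energy at B3LYP-D3(BJ)/def2-SVP in the gas phase is 15.9 kcal/mol above the minimum at the reactant end of the path, with C6-S5 at 2.52 Å (bond order 0.19), C2-O7 at 2.28 Å (0.14). The point at 73% of that stretch is not the path's end: its energy stands 7.4 kcal/mol above the minimum at the product end of the path. The step as drawn carries a reaction energy of 8.5 kcal/mol in electronic energy between the minima at the two ends of the path at B3LYP-D3(BJ)/def2-SVP in the gas phase.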